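`C[C:5]#[N+:8][CH2-:7].CCO[C:2](C)=[CH2:9]>>CCO[C@@:2]1(C)[C:5](C)=[N:8][CH2:7][CH2:9]1`

`C[C:5]#[N+:8][CH2-:7].C[C:2](C1CC1)=[CH2:9]>>C[C:5]1=[N:8][CH2:7][CH2:9][C@:2]1(C)C1CC1`

One class holds both reactions shown: taken from left to right as drawn, either one is a 1,3-dipolar cycloaddition of a nitrile ylide to an alkene.

Notes to self. Same in both: the left-hand side has one nitrile ylide, with a methyl group on C5, a carbon-nitrogen triple bond from C5 to N8, and the methylene end C7 on N8; N8 carries a formal positive charge and C7 a formal negative one. The other molecule on the left is an alkene with a double bond between C2 and C9; C9 is a terminal methylene, and C2 carries a methyl group plus one further group. The right-hand side is one molecule, a five-membered ring of C2, C5, N8, C7 and C9, with both formal charges gone. C5-C2 forms and C7-C9 forms. C2-C9 drops to a single bond, and the triple bond between C5 and N8 is a double bond in the ring. The one group that changes is that further group on C2: ethoxy in the ethoxy member, bonded through its oxygen, and cyclopropyl in the cyclopropyl member, bonded through a ring carbon. C2 is an atom whose bonds change, and the group stands directly on it on both sides, on the right at the ring carbon joined to C5 and C9.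

Two reaction energies within 1.0 kcal/mol of each other are too close to call; otherwise the more negative one is named as the lower; the four numbers rest on the structures optimised at B3LYP-D3(BJ)/def2-SVP, on which the harmonic frequencies are computed at the same level; for both members the reaction energy is taken between the separate, relaxed molecules of the two sides, right-hand side less left-hand side; the level B3LYP-D3(BJ)/def2-SVP and the gas phase are common to the four reaction energies; the conditions behind a free energy are an ideal gas at 1 atm for each molecule, and 298.15 K; two molecules end as one in both reactions: translation and rotation are given up for vibration, a loss of entropy that the free energy counts and the electronic energy does not.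

Taken in electronic energy, the reaction energy is -65.2 kcal/mol in the ethoxy member's case and -69.1 kcal/mol in the cyclopropyl member's: the cyclopropyl member is lower in reaction energy by 3.9 kcal/mol.

The ethoxy member has a reaction energy of -45.8 kcal/mol in free energy, the cyclopropyl member one of -48.9 kcal/mol; the difference comes to 3.1 kcal/mol, and the lower value belongs to the cyclopropyl member.

Run the cyclopropyl member's reaction forwards and the ethoxy member's backwards, on paper: the energy of that exchange is the cyclopropyl member's reaction energy less the ethoxy member's.

The shifts from electronic energy to free energy are +19.4 kcal/mol (the ethoxy member) and +20.2 kcal/mol (the cyclopropyl member); the difference reads -3.9 kcal/mol in electronic energy and -3.1 kcal/mol in free energy and so changes by 0.8 kcal/mol.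

From 315 reactions of this class 328 pairs were formed and counted: the median sizes are 19.5 kcal/mol for the shift of a reaction energy and 0.5 kcal/mol for the change of a difference; in eight pairs out of ten the change stays at 0.9 kcal/mol or less; of 225 pairs with a lower member in electronic energy, that member is still the lower in free energy in 198, the other one in none, and the call is too close in 27; this pair was itself counted for the class.

In the case of one more pair from this class, estimate the difference in free energy by the one in electronic energy; eight times out of ten the two lie within 0.9 kcal/mol; the ranking is kept in 198 of 225 ranked pairs; single reaction energies are shifted at least twice as much, 19.5 kcal/mol against 0.5 kcal/mol in the median; agreement between the two settings is counted; the accuracy of the harmonic treatment is a separate matter.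

Carried over unchanged, this pair's difference would be off by 0.8 kcal/mol, within the 0.9 kcal/mol allowed; in electronic energy as in free energy, the lower reaction energy belongs to the cyclopropyl member.

How often such an estimate holds was counted on some computed cases of the class; for further cases it may hold less often.

B3LYP-D3(BJ)/def2-SVP puts the electronic reaction energies too high: on the same geometries ωB97M-V/def2-TZVP gives -72.4 kcal/mol for the ethoxy member and -76.4 kcal/mol for the cyclopropyl member.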